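`Br[C:3]([CH:1]=[CH2:8])=[CH2:4].Clc1ccccc1[CH:9]=[O:2]`

Both reactions use the same aldehyde, `[O:2]=[CH:9]c1ccccc1Cl`, with its chlorine on the ring beside the formyl carbon, and both join it to a four-carbon chain with two double bonds to build a six-membered ring. The aldehyde carbon C9 bonds to the methylene end C8, and the aldehyde oxygen O2 bonds to the other methylene end, C4. The drawing for the bromo member puts every atom in place: `Br[C:3]([CH:1]=[CH2:8])=[CH2:4].Clc1ccccc1[CH:9]=[O:2]>>Clc1ccccc1[C@@H:9]1[CH2:8][CH:1]=[C:3](Br)[CH2:4][O:2]1`. Two bonds form, C8-C9 and C4-O2. C9-O2 drops to a single bond, C8-C1 drops to a single bond, C3-C4 drops to a single bond, and C1-C3 rises to a double bond, so the new ring carries its double bond between C1 and C3.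

The one change is the group on C3: the bromo member starts from `[CH2:8]=[CH:1][C:3](=[CH2:4])Br`, the fluoro member from `[CH2:8]=[CH:1][C:3](=[CH2:4])F`. C3 takes part in neither new bond. It sits next to C4, where the bond to oxygen forms, and C1 lies between it and C8.

A chemist about to swap one halogen for the other wants a few plain answers. How high is the barrier in each case? How far has each new bond come at the transition state? What happens at C4, the neighbour of the changed carbon? And how much energy comes out at the end of the step?

Energies are given in electronic energy at ωB97M-V/def2-TZVP//B3LYP-D3(BJ)/def2-SVP in the gas phase and a barrier is counted from the separated molecules, unless something else is named. The members are compared by their exo transition states, and the endo ones are left out. On the barrier, going from the bromo member to the fluoro member raises the barrier in electronic energy above the separated molecules at ωB97M-V/def2-TZVP//B3LYP-D3(BJ)/def2-SVP in the gas phase by 2.6 kcal/mol, from 26.2 kcal/mol to 28.8 kcal/mol.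

Now the transition states, one member at a time. The charges are IAO charges and the bond orders are of Wiberg's kind, in the IAO basis, at B3LYP-D3(BJ)/def2-SVP. The bond to ask about is C4-O2, the new bond that starts on the neighbour of C3, and its partner in the comparison is C8-C9. How far has each of the two come? At the transition state of the bromo member, C4-O2 and C8-C9 are about equally far along. For the other halogen, at the transition state of the fluoro member, C8-C9 and C4-O2 are about equally far along. On the position along the path, the transition state is central in both members.

Several other readings at the transition state can be taken in one go: the two members are about the same in the mean share of their change in bond order that the two forming bonds have made, the charge on C8, the charge on C9, the charge on O2 and the synchronicity, all at the transition state. That leaves C4 itself, the carbon beside the changed group. At that atom, the charge on C4 at the transition state of the fluoro member, -0.16 e, is more negative than that at the transition state of the bromo member, -0.12 e.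

The remaining question is where each step ends, with the new rings `Clc1ccccc1[C@@H]1CC=C(Br)CO1` and `FC1=CC[C@@H](c2ccccc2Cl)OC1` in hand. The reaction energy in electronic energy between the separate, relaxed molecules of the two sides at ωB97M-V/def2-TZVP//B3LYP-D3(BJ)/def2-SVP in the gas phase for the bromo member, -27.6 kcal/mol, is lower than that for the fluoro member, -25.1 kcal/mol. Beside the first pair of barriers stands a second: the barrier in electronic energy above the separated molecules at B3LYP-D3(BJ)/def2-SVP in the gas phase for the fluoro member, 23.0 kcal/mol, is higher than that for the bromo member, 20.6 kcal/mol.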